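`CCC/[C:1](C)=[S+:6]/[O-:3].C[C:4]#[CH:2]>>CCC[C@:1]1(C)[S:6][O:3][C:4](C)=[CH:2]1`

`CCC/[C:1](C)=[S+:6]/[O-:3].FC(F)(F)[C:4]#[CH:2]>>CCC[C@:1]1(C)[S:6][O:3][C:4](C(F)(F)F)=[CH:2]1`

Each of the two reactions drawn here, read from left to right, is a 1,3-dipolar cycloaddition of a sulfine (a thiocarbonyl oxide) to an alkyne.

The two reactions differ at one position: C4 of the alkyne carries a methyl group in the methyl member and a trifluoromethyl group in the trifluoromethyl member. The sulfine is the same molecule in both. Its carbon C1 bears a methyl group and a propyl group and is doubly bonded to S6, which carries a formal positive charge; S6 is joined to O3, which carries a formal negative charge. The alkyne is propyne in the methyl member and trifluoropropyne in the trifluoromethyl member. Its triple bond links C4 to the terminal carbon C2, which bears one hydrogen. In each reaction two bonds form, C1-C2 and O3-C4, and no bond breaks as drawn. C1-S6 drops to a single bond, and C2-C4 drops to a double bond. The changed group stands directly on an atom of a forming bond, outside the ring of the product. Each product is a neutral five-membered ring made up of C1, S6, O3, C4 and C2, and C1 is a stereocentre in it.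

The zero of both barriers is the separated molecules; the numbers compared are electronic energies at B3LYP-D3(BJ)/def2-SVP; each structure is the one optimised in the gas phase, and the solvent model is laid on it by a single point; two barriers that lie 1.0 kcal/mol or less apart count as too close to call.

The methyl member comes to a barrier of 14.8 kcal/mol in the gas phase, the trifluoromethyl member to one of 12.6 kcal/mol: the trifluoromethyl member has the lower one, by 2.2 kcal/mol.

In a conductor-like polarizable continuum model of toluene one finds a barrier of 16.6 kcal/mol for the methyl member and of 13.5 kcal/mol for the trifluoromethyl member; between the two lies a gap of 3.1 kcal/mol, the trifluoromethyl member being the lower.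

The change from the gas phase to the conductor-like model of toluene moves the methyl member's barrier by +1.8 kcal/mol and the trifluoromethyl member's by +0.9 kcal/mol; with its sign, as the trifluoromethyl member's barrier less the methyl member's, the gap reads -2.2 kcal/mol and then -3.1 kcal/mol: a move of 0.9 kcal/mol.

Taking the counted pairs of the class together, 562 pairs of 457 reactions, the same change of medium moves a barrier by 1.6 kcal/mol in the median and a pair's gap by 0.2 kcal/mol, sizes without sign; eight of ten gaps move by 0.5 kcal/mol or less; of the 276 pairs whose gap is called in the gas phase, the order is kept in the conductor-like model of toluene by 243, turned round by none and too close to call for 33; the count holds this pair too.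

Turning to a further pair of the class, take the gap in the gas phase as the estimate of the gap in the conductor-like model of toluene, usually to within 0.5 kcal/mol; against a gap's 0.2 kcal/mol, a barrier's own median move is 1.6 kcal/mol: twice as much or more; what is counted is how the change of medium carries through a pair, not the error of the continuum model.

With 0.9 kcal/mol, the move of this pair's gap lies beyond the 0.5 kcal/mol that eight of ten keep; the order of the two holds, with the trifluoromethyl member the lower in the gas phase as in the conductor-like model of toluene.

How often such an estimate holds was counted on some computed cases of the class; for further cases it may hold less often.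

A basis as small as def2-SVP describes oxidised sulfur poorly. The gas-phase barriers are better taken from ωB97M-V/def2-TZVP, which on the same geometries gives 24.1 kcal/mol for the methyl member and 22.1 kcal/mol for the trifluoromethyl member.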